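The bonds that have to be made and broken carry their atom labels in the reaction as drawn: `COC(=O)[C:3]1=[C:9](c2ccncc2)[C@@H:8]2O[C@H:5]1[CH:6]=[CH:1]2>>COC(=O)[c:3]1[c:9](-c2ccncc2)[cH:8]o[cH:5]1.[CH:1]#[CH:6]`. The step drawn here, read from left to right, is a retro-Diels-Alder loss of an alkyne from a 7-oxanorbornadiene to a furan.

Which bonds break? C8-C1 and C5-C6 break, and both are carbon-carbon single bonds. No bond forms between atoms that stand apart in the reactant: every other change lies in a bond already present.

What is the reactant? One bicyclic molecule. The six labelled carbons C3, C9, C8, C1, C6 and C5 make a six-membered ring, and one oxygen bridges C8 and C5. That ring holds two double bonds, one between C3 and C9, the other between C6 and C1.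

What sits at the reacting atoms? C3 bears the methyl ester group. C9 bears a pyridine ring, attached through the ring carbon opposite its nitrogen. C8 and C5 are the bridgehead carbons, and each bears one hydrogen and the bridging oxygen. C6 and C1 each bear one hydrogen. The ester group and the pyridine ring stand outside the list of changing bonds, and each keeps its place on C3 and C9.

Which bond orders change? C8-C9 rises to a double bond, and so does C3-C5. C9-C3 drops to a single bond. C6-C1 rises to a triple bond.

What comes out? Two molecules: the furan `COC(=O)[c:3]1[cH:5]o[cH:8][c:9]1-c1ccncc1`, whose ring holds C3, C9, C8, the oxygen and C5, and acetylene `[CH:1]#[CH:6]`, made of C1 and C6.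

Both barriers are electronic energies in the gas phase, counted from the reactant at its lowest located minimum, on geometries from B3LYP-D3(BJ)/def2-SVP. 39.6 kcal/mol at B3LYP-D3(BJ)/def2-SVP, 42.2 kcal/mol at ωB97M-V/def2-TZVP: this step's barrier moves by +2.6 kcal/mol between the two. Eight of ten of the 153 steps of its class computed alike show a move between +3.9 kcal/mol and +7.1 kcal/mol, with a median of +5.4 kcal/mol: this step lies under the lower end of that span. A next step of this class computed alike: its barrier at B3LYP-D3(BJ)/def2-SVP plus the class's median, give or take 1.7 kcal/mol, is what to expect at ωB97M-V/def2-TZVP: it held in eight of ten or more of these steps. For this step the sum did not come within the allowance: 45.0 kcal/mol, 2.8 kcal/mol from its barrier at ωB97M-V/def2-TZVP.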